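In `Clc1cccc([C:4]2=[CH:9][C@@H:3]3O[C@H:8]2[CH:6]=[CH:1]3)c1>>Clc1cccc(-[c:4]2[cH:9][cH:3]o[cH:8]2)c1.[CH:1]#[CH:6]` two bonds have to be broken, C3-C1 and C8-C6, and the remaining changes lie in the order of bonds between atoms already joined. The step drawn here, read from left to right, is a retro-Diels-Alder loss of an alkyne from a 7-oxanorbornadiene to a furan.

The reactant `Clc1cccc([C:4]2=[CH:9][C@H:3]3[CH:1]=[CH:6][C@@H:8]2O3)c1` is a bicycle with C3 and C8 as its bridgehead carbons. Three bridges link these two atoms: the ring oxygen, the pair C9 and C4 joined by a double bond, and the pair C1 and C6 joined by a double bond. C3 is bonded to C9, C1 and the oxygen, and it carries one hydrogen. C8 is bonded to C4, C6 and the oxygen, and it also carries one hydrogen. C1, C6 and C9 each carry one hydrogen as well.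

The one substituent other than hydrogen stands on C4: a phenyl ring with chlorine meta to the carbon bonded to C4. This aryl group therefore sits on the bridge next to C8. Each breaking bond joins a bridgehead to a carbon of the bridge that leaves, and the surroundings of the two bridgeheads differ as drawn. C8 is bonded to C4, which bears the aryl group, whereas C3 is bonded to C9, which bears hydrogen.

Now the step can be read through from the reactant. With C3-C1 and C8-C6 broken, the bridge of C1 and C6 departs as `[CH:1]#[CH:6]`, and C6-C1 rises to a triple bond. The oxygen stays bonded to C3 and C8. In the ring that remains, C3-C9 rises to a double bond, C4-C8 rises to a double bond, and C9-C4 drops to a single bond. One molecule has become two, and the second is `Clc1cccc(-[c:4]2[cH:9][cH:3]o[cH:8]2)c1`. Its furan ring has five members, four carbons and the oxygen. The aryl group stays on C4, and no bond of the aryl ring changes as drawn.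

The path of this step was followed from its saddle point down to the reactant at one end and to the furan and the alkyne at the other. How far along that path does the saddle point lie?

Energies are electronic, at B3LYP-D3(BJ)/def2-SVP in the gas phase, counted from the minimum at the reactant end of the path; how far a bond has come means the share made of its change in Wiberg bond order between the path's two ends. 36.9 kcal/mol up to the saddle point, +11.4 kcal/mol from end to end of the path. The saddle point in numbers: C3-C1 2.23 Å (bond order 0.36) and C8-C6 2.10 Å (bond order 0.42). On the mean the two breaking bonds have come 60% of their way at the saddle point; the 90 steps of its class computed alike show a median of 60%, eight of ten between 59% and 62%: this step lies at that median. These steps split at their median reaction energy, +11.2 kcal/mol: the less uphill half has its saddle points at a median of 60%, the other half at 61%: within a point of each other: in this class the two halves do not part; this step is of the more uphill half. Over 87 classes computed alike the classes' saddle points lie at a median of 27% in the most downhill third of the classes, by their median reaction energies (-107.9 kcal/mol to -31.5 kcal/mol), of 39% in the middle third and of 51% in the third at the uphill end (-9.5 kcal/mol to +39.7 kcal/mol); this step's class, at +11.2 kcal/mol, stands in the last third; for related steps textbooks know this direction, the more downhill the earlier the saddle point, as the Hammond postulate. Within 2 points of the median of this step's class: there lie eight of ten or more of its steps, and so much a next step of the class has to allow for.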